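`Fc1c(F)c(F)c([N:4]=[N+:5]=[N-:9])c(F)c1F.c1coc([C:8]#[CH:3])n1`

The bonds I have to make are N4-C8 and N9-C3, in this reaction: `Fc1c(F)c(F)c([N:4]=[N+:5]=[N-:9])c(F)c1F.c1coc([C:8]#[CH:3])n1>>Fc1c(F)c(F)c(-[n:4]2[n:5][n:9][cH:3][c:8]2-c2ncco2)c(F)c1F`. As drawn, from left to right, this step is a 1,3-dipolar cycloaddition of an azide to an alkyne.

I read the drawing atom by atom. N4 carries the ring with five fluorine atoms and is joined to N5, and N5 is joined to N9, the end of the chain. C8 carries the oxazole ring, C3 carries the hydrogen, and the two share a triple bond. So N4 has to reach C8, and N9 has to reach C3. The product holds a new ring of five atoms, three nitrogens and two carbons.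

Now I fix the geometry. The saddle point and the minima on both sides were optimised at B3LYP-D3(BJ)/def2-SVP, in the gas phase. The other two levels, B3LYP/def2-SVP and PBE0-D3(BJ)/def2-TZVP, are single points on those geometries.

Three questions stay open. What does the dispersion term do to the barrier? What does PBE0-D3(BJ)/def2-TZVP do to it? How high is the barrier at each level?

I take the shifts before the barriers. What follows is electronic energy at B3LYP-D3(BJ)/def2-SVP in the gas phase, with each barrier counted from the separated molecules, wherever nothing else is named. I begin with the dispersion term alone. At B3LYP-D3(BJ)/def2-SVP, in electronic energy, the D3(BJ) dispersion term lowers the barrier, counted from the separated molecules, by 8.4 kcal/mol. Now I change functional and basis set in one move. Going from B3LYP-D3(BJ)/def2-SVP to PBE0-D3(BJ)/def2-TZVP//B3LYP-D3(BJ)/def2-SVP, in electronic energy in the gas phase, raises the barrier, counted from the separated molecules, by 3.8 kcal/mol.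

With both shifts written down, I turn to the barriers themselves. I start from a barrier that comes to 9.2 kcal/mol in electronic energy above the separated molecules at B3LYP-D3(BJ)/def2-SVP in the gas phase. The next entry is a barrier that comes to 17.6 kcal/mol in electronic energy above the separated molecules at B3LYP/def2-SVP//B3LYP-D3(BJ)/def2-SVP in the gas phase. The last one I need is a barrier that comes to 13.0 kcal/mol in electronic energy above the separated molecules at PBE0-D3(BJ)/def2-TZVP//B3LYP-D3(BJ)/def2-SVP in the gas phase.

One question remains: what separates the two ends of the path, the relaxed starting molecules and the ring product? I take the levels in the same order. The step carries a reaction energy of -73.8 kcal/mol in electronic energy between the separate, relaxed molecules of the two sides at B3LYP-D3(BJ)/def2-SVP in the gas phase. Next comes a reaction energy of -66.2 kcal/mol in electronic energy between the separate, relaxed molecules of the two sides at B3LYP/def2-SVP//B3LYP-D3(BJ)/def2-SVP in the gas phase. The last entry is a reaction energy of -76.6 kcal/mol in electronic energy between the separate, relaxed molecules of the two sides at PBE0-D3(BJ)/def2-TZVP//B3LYP-D3(BJ)/def2-SVP in the gas phase.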